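Start with what sits on the reacting atoms in the drawing, `COC(=O)[N-:4]/[N+:2](C)=[N:8]/C.C[Se][CH:3]=[CH2:5]>>COC(=O)[N:4]1[N:2](C)[N:8](C)[C@@H:3]([Se]C)[CH2:5]1`. As drawn, from left to right, this step is a 1,3-dipolar cycloaddition of an azimine to an alkene. The azimine is a chain of three nitrogens, N4, N2 and N8. N4, at one end, carries the formal negative charge and a methoxycarbonyl group, bonded to it through the carbonyl carbon. N2, in the middle, carries the formal positive charge and a methyl group. N8, at the other end, carries a methyl group and is joined to N2 by a double bond. In the alkene, C3 bears one hydrogen and a methylseleno group, bonded through selenium, while C5 is a methylene end with two hydrogens. Two bonds form: N8-C3 and N4-C5. N8-N2 drops to a single bond, and C3-C5 drops to a single bond. The new ring has five members, three nitrogens and two carbons, and carries no formal charge: C3 now bears N8, its methylseleno group and a hydrogen and is a stereocentre as drawn, and C5 is a ring methylene bonded to N4. The transition state of this step is endo, with the methylseleno group as the reference group. In this class two molecules meet at the saddle point; its barriers here are measured from the separated molecules, at B3LYP-D3(BJ)/def2-SVP, on that level's own geometries and harmonic frequencies, each gas ideal at 1 atm, 298.15 K. From electronic to Gibbs free energy a barrier adds three changes: zero-point energy, thermal enthalpy, and entropy times minus the temperature. For this step the calculation gives 5.3 kcal/mol in electronic energy and 19.7 kcal/mol in free energy: its correction is +14.4 kcal/mol. Taken alone the entropy term amounts to +13.6 kcal/mol; joining two freely moving molecules into one unit at the saddle point trades translation and rotation for vibration. Over 198 counted steps of the class: a median correction of +15.4 kcal/mol, +14.1 kcal/mol to +16.4 kcal/mol for four in five; this step's correction lies inside that range. For a further step of the class: its electronic barrier plus 15.4 kcal/mol, margin 1.3 kcal/mol: enough in at least four of five counted steps. This step's own sum, 20.7 kcal/mol, misses the computed 19.7 kcal/mol by 1.0 kcal/mol: inside the margin. This step's electronic barrier is better taken from ωB97M-V/def2-TZVP, which on the same geometries gives 12.9 kcal/mol.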